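`Cl[C:4]#[N+:1][O-:5].O=C1C=CC(=O)[CH:3]=[C:8]1F>>O=C1C=CC(=O)[C@H:3]2[O:5][N:1]=[C:4](Cl)[C@@:8]12F`

`Cl[C:4]#[N+:1][O-:5].O=C1C=CC(=O)[CH:3]=[C:8]1Cl>>O=C1C=CC(=O)[C@H:3]2[O:5][N:1]=[C:4](Cl)[C@@:8]12Cl`

As drawn, from left to right, either reaction is a 1,3-dipolar cycloaddition of a nitrile oxide to an alkene.

The single change between the two structures is the halogen on C8 of the quinone: fluorine in the fluoro member, chlorine in the chloro member. Both members share the nitrile oxide, in which C4 carries a chlorine atom and is triply bonded to N1; N1 bears a formal positive charge and is bonded to O5, which bears a formal negative charge. The alkene partner is a para-benzoquinone, a six-membered ring with two carbonyl groups and two carbon-carbon double bonds. The reacting double bond is C8-C3. C3 carries a hydrogen, C8 carries the halogen, and each is bonded to a carbonyl carbon. In both reactions two bonds form, C4-C8 and O5-C3, and no bond breaks as drawn. C8-C3 drops to a single bond, and C4-N1 is drawn as a double bond in the product. The varied halogen therefore sits directly on an atom that gains a bond. Each product has a new five-membered ring of C3, O5, N1, C4 and C8, fused to the six-membered ring along C8-C3. In it, C4 still carries its chlorine, and C8 carries the varied halogen.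

The zero of both barriers is the separated molecules; gaps of 1.0 kcal/mol or less are left uncalled; one set of geometries, from B3LYP-D3(BJ)/def2-SVP, serves both levels; the numbers compared are electronic energies in the gas phase.

The barriers at B3LYP-D3(BJ)/def2-SVP are 5.2 kcal/mol for the fluoro member and 4.1 kcal/mol for the chloro member; between the two lies a gap of 1.1 kcal/mol, the chloro member being the lower.

The fluoro member comes to a barrier of 10.1 kcal/mol at ωB97M-V/def2-TZVP, the chloro member to one of 8.9 kcal/mol; the gap is 1.2 kcal/mol, and the lower barrier is the chloro member's.

From B3LYP-D3(BJ)/def2-SVP to ωB97M-V/def2-TZVP the fluoro member's barrier moves by +4.9 kcal/mol and the chloro member's by +4.8 kcal/mol; the chloro member's barrier less the fluoro member's makes a gap of -1.1 kcal/mol before the change and of -1.2 kcal/mol after, a move of 0.1 kcal/mol.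

Among 781 counted pairs that 884 reactions of the class form, barriers move by 4.8 kcal/mol in the median, gaps by 0.3 kcal/mol, each taken without its sign; in eight of ten pairs the gap moves by 0.6 kcal/mol at most; the order that is called at B3LYP-D3(BJ)/def2-SVP, in 445 pairs, stands at ωB97M-V/def2-TZVP in 409, is turned round in none and is too close to call in 36; this pair is among those counted.

For a further pair of this class, carry the gap over from B3LYP-D3(BJ)/def2-SVP to ωB97M-V/def2-TZVP unchanged and allow 0.6 kcal/mol, which covers eight cases of ten; a barrier by itself moves by 4.8 kcal/mol in the median, at least twice as far as a gap (0.3 kcal/mol); how true either level is lies outside these numbers.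

Worked on this pair: a move of 0.1 kcal/mol, within the 0.6 kcal/mol that eight of ten keep; the order of the two holds, with the chloro member the lower at B3LYP-D3(BJ)/def2-SVP as at ωB97M-V/def2-TZVP.

How often such an estimate holds was counted on some computed cases of the class; for further cases it may hold less often.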